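`C=C[C:6]#[N+:9][O-:3].CO/[CH:7]=[CH:2]/[N+](=O)[O-]`

Start with the ring of five atoms in which the bonds change at the saddle point: C6, N9, O3, C2 and C7. You can find all of them in the reaction as drawn: `C=C[C:6]#[N+:9][O-:3].CO/[CH:7]=[CH:2]/[N+](=O)[O-]>>C=C[C:6]1=[N:9][O:3][C@H:2]([N+](=O)[O-])[C@H:7]1OC`.

What does each partner bring to that ring? The nitrile oxide `C=C[C:6]#[N+:9][O-:3]` brings a chain of three atoms: C6, N9 and O3. C6 carries the vinyl group and is joined to N9 by a triple bond. N9 bears a formal plus charge, and O3 bears a formal minus charge. The alkene `CO/[CH:7]=[CH:2]/[N+](=O)[O-]` brings two atoms joined by a double bond: C7, which carries the methoxy group, and C2, which carries the nitro group.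

Now, which end meets which? The product `C=C[C:6]1=[N:9][O:3][C@H:2]([N+](=O)[O-])[C@H:7]1OC` settles the pairing: C6 is bonded to C7, and O3 is bonded to C2. So the carbon with the methoxy group stands next to the carbon with the vinyl group, and the carbon with the nitro group stands next to the oxygen. C6-C7 forms and O3-C2 forms in the same step.

And what becomes of the multiple bonds? C7-C2 drops to a single bond, and C6-N9 drops to a double bond. As drawn, N9 and O3 are joined by a single bond on both sides. The formal charges on N9 and O3 are gone from the product, where these atoms are closed into a ring with C6, C2 and C7. The vinyl group stays on C6 with its double bond as drawn, and its carbons stand outside the ring. C2 and C7 each keep their hydrogen and their substituent, and both are stereocentres as drawn.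

How high is the barrier to all this?

Each number in a solvent rests on single points at the gas-phase geometries, in electronic energy at B3LYP-D3(BJ)/def2-SVP, and is set against the gas phase; the barrier is counted from the complex of the two partners; up to 0.5 kcal/mol counts as about the same. For this step the calculation finds a barrier of 19.8 kcal/mol in the gas phase. For acetonitrile, the conductor-like model raises the barrier by 0.6 kcal/mol; SMD raises it by 0.4 kcal/mol: the second counts as about the same as in the gas phase. For toluene, the conductor-like model raises the barrier by 0.4 kcal/mol; SMD raises it by 0.7 kcal/mol: the first counts as about the same as in the gas phase. In the conductor-like model the barrier comes out about the same in acetonitrile and in toluene: 0.2 kcal/mol apart. By charge is meant the IAO charge. The labelled atoms are C6, N9 and O3 of the nitrile oxide and C7 and C2 of the alkene, and at them C6-C7 and O3-C2 form, C6-N9 drops to a double bond and C7-C2 drops to a single bond. Signs aside, the labelled atoms bear 0.29 e less charge at the transition state than at the reactant end of the path. Take 100 steps computed alike whose labelled atoms bear over 0.10 e less charge, signs aside, at the transition state: acetonitrile in the conductor-like model lowers the barrier in 31 of them, leaves it about the same in 36 and raises it in 33; this step is among the 33 with the higher barrier; in SMD acetonitrile leaves this step's barrier about the same.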